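`O=[c:3]1[o:5][c:8](-c2ccc(Cl)cc2)[n:6][s:2]1>>O=[C:3]=[O:5].Clc1ccc([C:8]#[N+:6][S-:2])cc1`

`CC(C)(C)[c:8]1[n:6][s:2][c:3](=O)[o:5]1>>CC(C)(C)[C:8]#[N+:6][S-:2].O=[C:3]=[O:5]`

Taken from left to right as drawn, each of the two reactions is a loss of carbon dioxide from a 1,3,4-oxathiazol-2-one to a nitrile sulfide.

Both the 4-chlorophenyl member and the tert-butyl member have on the left-hand side one molecule built on a five-membered ring of sulfur, nitrogen, oxygen and two carbons, and on the right-hand side two molecules. In the ring, S2 is bonded to C3 and N6, O5 is bonded to C3 and C8, and C8 is bonded to N6; C3 also carries a carbonyl oxygen outside the ring. The right-hand side of each member holds carbon dioxide, made up of C3, O5 and the carbonyl oxygen, and a nitrile sulfide, the open chain of C8, N6 and S2, with a positive formal charge on N6 and a negative one on S2. C8-O5 and S2-C3 break, and the ring is gone. C3-O5, a single bond in the ring, rises to a double bond. C8-N6, a double bond in the ring, is a triple bond on the right-hand side. The changed group is the substituent on C8: 4-chlorophenyl in the 4-chlorophenyl member, tert-butyl in the tert-butyl member. On the left-hand side it stands on C8, the ring atom that holds C8-O5 and C8-N6; on the right-hand side it stands on C8 at the carbon end of the chain.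

The same structures, those optimised in the gas phase, are used in both media; for both members the reaction energy is taken between the separate, relaxed molecules of the two sides, right-hand side less left-hand side; lower means further towards the negative; at 1.0 kcal/mol or less apart, two reaction energies are too close to call; the level B3LYP-D3(BJ)/def2-SVP and electronic energy are common to the four reaction energies.

The 4-chlorophenyl member's reaction energy in the gas phase amounts to 14.8 kcal/mol, the tert-butyl member's to 16.2 kcal/mol: the 4-chlorophenyl member is lower in reaction energy by 1.4 kcal/mol.

The reaction energies in a conductor-like polarizable continuum model of acetonitrile are 12.4 kcal/mol (the 4-chlorophenyl member) and 12.5 kcal/mol (the tert-butyl member), 0.1 kcal/mol from each other: no lower member is named.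

On paper, the tert-butyl member's reaction forwards and the 4-chlorophenyl member's backwards add up to an exchange, whose energy is the tert-butyl member's reaction energy less the 4-chlorophenyl member's.

The 4-chlorophenyl member's reaction energy shifts by -2.4 kcal/mol between the gas phase and the conductor-like model of acetonitrile; the tert-butyl member's shifts by -3.7 kcal/mol; the difference was +1.4 kcal/mol and becomes +0.1 kcal/mol: a change of 1.3 kcal/mol.

For 189 counted pairs from 157 reactions of the class, this change of medium shifts a reaction energy by 2.4 kcal/mol and the difference within a pair by 0.3 kcal/mol, median sizes; in eight pairs out of ten the difference changes by at most 0.8 kcal/mol; 50 pairs can be ranked in the gas phase, and in the conductor-like model of acetonitrile the ranking is unchanged in 33, reversed in none and lost, as too close, in 17; the pairs counted for the class include this pair.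

If a pair is a new one of this class, take the difference in the conductor-like model of acetonitrile to be its value in the gas phase: within 0.8 kcal/mol of that value eight times out of ten; in 33 of the 50 ranked pairs the lower member stays the same; single reaction energies are shifted at least twice as much, 2.4 kcal/mol against 0.3 kcal/mol in the median; the accuracy of the continuum model is not what these counts test.

In this pair the difference changes by 1.3 kcal/mol, outside the rule's 0.8 kcal/mol; the ranking that can be given in the gas phase, with the 4-chlorophenyl member lower, is too close to call in the conductor-like model of acetonitrile.

How often such an estimate holds was counted on some computed cases of the class; for further cases it may hold less often.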